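What does this step do to its atoms, and what becomes of its barrier when the calculation is done a second way?

Let us take it slowly, beginning with the groups as drawn in `C[C:2](=O)[CH:4](C)C.N/[CH:6]=[CH:7]\O>>C[C:2](=O)[CH:7](O)[CH:6](N)[CH:4](C)C`. The molecule `C[C:2](=O)[CH:4](C)C` is a ketone. Its carbonyl carbon, C2, carries the oxygen through a double bond, and it also carries a methyl group and C4. C4 bears one hydrogen and two methyl groups: it is the central carbon of an isopropyl group, directly bonded to the carbonyl carbon. The molecule `N/[CH:6]=[CH:7]\O` is an alkene of two carbons with one group on each end. C6 bears an amino group and one hydrogen, and C7 bears a hydroxyl group and one hydrogen. As drawn, the amino and hydroxyl groups stand on the same side of the double bond.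

The steps of its class are taken from two public data sets and computed anew: those in which the same pattern of bonds between the same elements forms, breaks and changes in order.

Now the changes, all of them in the same step. Two bonds form and one breaks. C4-C2, the single bond between the carbonyl carbon and the isopropyl carbon, breaks. C4-C6 forms, joining the isopropyl carbon to the carbon with the amino group. C2-C7 forms, joining the carbonyl carbon to the carbon with the hydroxyl group. C7-C6 drops to a single bond. At the saddle point, the reacting atoms C2, C4, C6 and C7 form a ring of four atoms. No hydrogen changes its partner, and the carbonyl oxygen stays on C2. What is new in `C[C:2](=O)[CH:7](O)[CH:6](N)[CH:4](C)C` is an open chain in which the ketone and the isopropyl group stand apart, with C7 and its hydroxyl group and C6 and its amino group between them.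

Electronic energies in the gas phase, barriers from the separated molecules; both levels on geometries from B3LYP-D3(BJ)/def2-SVP.

The barrier of this step: 50.1 kcal/mol at M06-2X/def2-TZVP; 49.5 kcal/mol at ωB97M-V/def2-TZVP; the move, -0.6 kcal/mol.

Eight of ten of the 189 steps of its class computed alike show a move between -1.0 kcal/mol and +1.5 kcal/mol, with a median of +0.1 kcal/mol: this step lies inside that span.

A small median move, +0.1 kcal/mol: what counts on a next step of this class computed alike is the allowance, 1.4 kcal/mol around the barrier at M06-2X/def2-TZVP with the median added: it held in eight of ten or more of these steps.

For this step too the sum came within the allowance: 50.2 kcal/mol, 0.7 kcal/mol from its barrier at ωB97M-V/def2-TZVP; with nothing added the two barriers lie 0.6 kcal/mol apart; this step is itself among the 189 steps counted.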